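`N[C:3](=O)[NH:4][O:5][CH2:6][OH:9]`

Three bonds have to be accounted for. C3-O9 forms, while C6-O9 breaks and N4-C3 breaks. The whole step is `N[C:3](=O)[NH:4][O:5][CH2:6][OH:9]>>[H]/[N:4]=[O+:5]/[CH2-:6].N[C:3](=O)[OH:9]`.

What does the reactant `N[C:3](=O)[NH:4][O:5][CH2:6][OH:9]` offer for this? C3 is the carbonyl carbon, bonded to an amino group and to N4. N4 is bonded to O5, O5 to the methylene carbon C6, and C6 bears the hydroxyl oxygen O9. The hydroxyl group leaves C6 and arrives at C3, and C3 is cut away from N4. Two fragments remain: `N[C:3](=O)[OH:9]`, which holds C3 and O9, and `[H]/[N:4]=[O+:5]/[CH2-:6]`, the chain of N4, O5 and C6, drawn with a positive formal charge on O5 and a negative one on C6.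

What has to be known before any height is quoted? The convention. For everything below, energies are given in electronic energy at B3LYP-D3(BJ)/def2-SVP in the gas phase, unless something else is named, and a barrier is counted from the minimum at the reactant end of the path. The saddle point and the two minima beside it were optimised at B3LYP-D3(BJ)/def2-SVP; every other level is a single point on those structures.

How high is the saddle point at the level of the geometries, and what do the other three levels make of it? In the calculation, with the saddle point and the minima on both sides kept as optimised at B3LYP-D3(BJ)/def2-SVP, the barrier in electronic energy above the minimum at the reactant end of the path in the gas phase comes to 76.0 kcal/mol at B3LYP-D3(BJ)/def2-SVP, 77.0 kcal/mol at B3LYP/def2-SVP, 79.3 kcal/mol at M06-2X/def2-TZVP and 76.5 kcal/mol at ωB97M-V/def2-TZVP.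

What does the step cost between its two ends? The optimisation level yields a reaction energy of 44.7 kcal/mol in electronic energy between the minima at the two ends of the path at B3LYP-D3(BJ)/def2-SVP in the gas phase. The same method with its correction term left out has a reaction energy of 43.4 kcal/mol in electronic energy between the minima at the two ends of the path at B3LYP/def2-SVP//B3LYP-D3(BJ)/def2-SVP in the gas phase. Next comes a reaction energy of 52.3 kcal/mol in electronic energy between the minima at the two ends of the path at M06-2X/def2-TZVP//B3LYP-D3(BJ)/def2-SVP in the gas phase. The remaining single point brings a reaction energy of 50.9 kcal/mol in electronic energy between the minima at the two ends of the path at ωB97M-V/def2-TZVP//B3LYP-D3(BJ)/def2-SVP in the gas phase.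

How far does each of the two levels with the other basis set stand from the optimisation level in the barrier? For one of them, set against B3LYP-D3(BJ)/def2-SVP, M06-2X/def2-TZVP//B3LYP-D3(BJ)/def2-SVP raises the barrier, counted from the minimum at the reactant end of the path, by 3.4 kcal/mol, both in electronic energy in the gas phase. For the other, set against B3LYP-D3(BJ)/def2-SVP, ωB97M-V/def2-TZVP//B3LYP-D3(BJ)/def2-SVP moves the barrier, counted from the minimum at the reactant end of the path, by 0.6 kcal/mol, which counts as about the same, both in electronic energy in the gas phase.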